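As drawn, `C1=[N:8][C@@H:7]2[C@H](CO1)[CH2:1]2>>C1=[N+:8]=[C-:7][C@@H]([CH3:1])CO1` has its reacting atoms in a fused ring system: C7 bears H7 and is bonded to N8 and to C1, and C1 is a methylene group. The steps classed with this one are steps that start from one molecule, taken from two public data sets and computed anew; they share one pattern of bonds with it: a carbon-hydrogen bond forms, a carbon-carbon bond breaks, a carbon-hydrogen bond breaks and a carbon-nitrogen single bond becomes a double bond. The class takes in which changing bonds share an atom and leaves out all else in a structure; in size the members go up to 10 non-hydrogen atoms.

In the reactant, a three-membered ring made up of C1, C7 and a carbon bearing one hydrogen shares one edge with a six-membered ring. From C7 that larger ring runs through N8 to a carbon that bears one hydrogen, is double-bonded to N8 and is singly bonded to the ring oxygen; a methylene group then links the oxygen to the shared carbon. In the step, the C7-H7 bond breaks, the C1-H7 bond forms and the C1-C7 bond breaks, which opens the three-membered ring. N8-C7 rises to a double bond. New in the product are a methyl group, C1, on the shared carbon of the reactant and a cumulated unit in the six-membered ring: N8 has double bonds to both neighbours and a formal positive charge, and C7, now bare of hydrogen, has a formal negative charge.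

The geometries come from B3LYP-D3(BJ)/def2-SVP; the barriers, electronic energies in the gas phase, count from the minimum at the reactant end of the path. Between M06-2X/def2-TZVP and ωB97M-V/def2-TZVP this step's barrier moves by -2.4 kcal/mol: from 71.6 kcal/mol to 69.2 kcal/mol. Eight of ten of the 94 steps of its class computed alike show a move between -1.1 kcal/mol and +1.1 kcal/mol, with a median of -0.3 kcal/mol: this step lies under the lower end of that span. A small median move, -0.3 kcal/mol: the allowance is what to mind; for a next step of this class computed alike, add the class's median to its barrier at M06-2X/def2-TZVP and allow 1.4 kcal/mol either way for the barrier at ωB97M-V/def2-TZVP: eight of ten or more of the counted steps lay inside. Left as it stands, this step's 71.6 kcal/mol at M06-2X/def2-TZVP lies 2.4 kcal/mol from its barrier at ωB97M-V/def2-TZVP; the class's median added gives a sum of 71.3 kcal/mol, 2.1 kcal/mol away: outside the allowance. This step is itself among the 94 steps counted.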